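Student: How far does the barrier of this step differ from one level of theory to another?

Tutor: Let us start with the structures, and with the groups on the atoms that react. Here is the reaction as drawn: `CC(=O)OC[C:6]1=[CH:3][CH:4]=[CH:7][C@@H:5]1[SiH3:2]>>CC(=O)OC[C@@:6]1([SiH3:2])[CH:3]=[CH:4][CH:7]=[CH:5]1`. In the reactant, C5 carries the silyl group and one hydrogen, and its ring neighbour C6 carries a methylene with an acetate ester on it. Both molecules as drawn hold a five-membered carbon ring. In the reactant, C6 is double-bonded to C3 and C4 is double-bonded to C7. In the product, C6 carries the silyl group as well as the methylene, and C5 has lost its place as the silicon-bearing atom.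

Now compare the two sides bond by bond. Si2-C5 breaks. Si2-C6 forms. Around the ring, C5-C7 rises to a double bond, C3-C4 rises to a double bond, C6-C3 drops to a single bond and C4-C7 drops to a single bond.

As drawn, from left to right, this step is a [1,5]-sigmatropic shift of a silyl group around a cyclopentadiene ring.

Two questions are open now. How high is the saddle point between these two minima? And how far does that number differ from level to level?

The saddle point and the minima on both sides were optimised at B3LYP-D3(BJ)/def2-SVP in gas phase, and every other level here is a single point on those geometries. For the energies, the level is B3LYP-D3(BJ)/def2-SVP in the gas phase and the energies are given in electronic energy, unless something else is named; a barrier is counted from the reactant at its lowest located minimum. For the saddle point itself the calculation gives a barrier of 16.6 kcal/mol in electronic energy above the reactant at its lowest located minimum at B3LYP-D3(BJ)/def2-SVP in the gas phase.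

Now the single points, one functional after another. The first of them brings a barrier of 17.6 kcal/mol in electronic energy above the reactant at its lowest located minimum at B3LYP/6-31G(d)//B3LYP-D3(BJ)/def2-SVP in the gas phase. The next keeps that basis set and has a barrier of 16.8 kcal/mol in electronic energy above the reactant at its lowest located minimum at B3LYP-D3(BJ)/6-31G(d)//B3LYP-D3(BJ)/def2-SVP in the gas phase. The last has another functional and another basis set, and there the step shows a barrier of 13.5 kcal/mol in electronic energy above the reactant at its lowest located minimum at M06-2X/6-311+G(d,p)//B3LYP-D3(BJ)/def2-SVP in the gas phase.

What about the two sides of the step, product against reactant? The geometry's own level has a reaction energy of 3.7 kcal/mol in electronic energy between the separate, relaxed molecules of the two sides at B3LYP-D3(BJ)/def2-SVP in the gas phase. Taking the levels in the same order, the first single point brings a reaction energy of 4.0 kcal/mol in electronic energy between the separate, relaxed molecules of the two sides at B3LYP/6-31G(d)//B3LYP-D3(BJ)/def2-SVP in the gas phase. The second comes to a reaction energy of 3.4 kcal/mol in electronic energy between the separate, relaxed molecules of the two sides at B3LYP-D3(BJ)/6-31G(d)//B3LYP-D3(BJ)/def2-SVP in the gas phase. The third stands at a reaction energy of 2.2 kcal/mol in electronic energy between the separate, relaxed molecules of the two sides at M06-2X/6-311+G(d,p)//B3LYP-D3(BJ)/def2-SVP in the gas phase.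

Back to your question: how large is each shift of the barrier, and which way does it go?

Set against B3LYP-D3(BJ)/def2-SVP, B3LYP/6-31G(d)//B3LYP-D3(BJ)/def2-SVP moves the barrier, counted from the reactant at its lowest located minimum, by 1.0 kcal/mol, which counts as about the same, both in electronic energy in the gas phase.

For the second single point, set against B3LYP-D3(BJ)/def2-SVP, B3LYP-D3(BJ)/6-31G(d)//B3LYP-D3(BJ)/def2-SVP moves the barrier, counted from the reactant at its lowest located minimum, by 0.3 kcal/mol, which counts as about the same, both in electronic energy in the gas phase.

And for the third, set against B3LYP-D3(BJ)/def2-SVP, M06-2X/6-311+G(d,p)//B3LYP-D3(BJ)/def2-SVP lowers the barrier, counted from the reactant at its lowest located minimum, by 3.1 kcal/mol, both in electronic energy in the gas phase.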